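The structures of `NC(N)=C(N)[C:8](N)=[O:7].[H][H]>>NC(N)=C(N)[CH:8](N)[OH:7]` place an amide group at the reacting centre: C8 carries O7 through a double bond, one amino group, and an alkene carbon that bears an amino group of its own. A class means here the same pattern of bonds that form, break or change their order, between the same elements; its members are steps of two public data sets, computed anew.

The other alkene carbon bears two amino groups, which brings the count of amino groups in `N[C:8](=[O:7])C(N)=C(N)N` to four, one on C8 and three on the alkene. C8 itself carries no hydrogen atom, and O7 is bonded to C8 alone. The second reactant, `[H][H]`, is molecular hydrogen: Ha and Hb are joined to each other and to nothing else, with no group on either atom.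

Both hydrogen atoms of this molecule end up on the carbonyl group, one at each of its ends. Ha-Hb breaks, the one bond lost in the step. Hb goes to carbon: C8-Hb forms. Ha goes to oxygen: O7-Ha forms. C8-O7 drops to a single bond. At the saddle point the reacting atoms C8, O7, Ha and Hb form a ring of four atoms. The drawings alone leave open how far each of these bonds has changed at that point, and in what sequence the changes run. The alkene and all four amino groups stand unchanged on both sides of the arrow. New in the product `NC(N)=C(N)[CH:8](N)[OH:7]` are a hydroxyl group and a hydrogen atom on C8, which now bears four single bonds: to O7, to Hb, to the nitrogen of its amino group and to the alkene carbon.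

Barriers from the separated molecules, in electronic energy, in the gas phase, on geometries optimised at B3LYP-D3(BJ)/def2-SVP. Between B3LYP/def2-SVP and B3LYP-D3(BJ)/def2-SVP this step's barrier moves by -2.4 kcal/mol: from 64.6 kcal/mol to 62.2 kcal/mol. Over 44 steps of the class, computed alike, that change has a median of -2.2 kcal/mol; its middle eight tenths run from -2.7 kcal/mol to -1.7 kcal/mol: this step lies inside that span. The barrier at B3LYP/def2-SVP with the class's median added came within 0.5 kcal/mol of the barrier at B3LYP-D3(BJ)/def2-SVP in eight of ten or more of these steps: allow for as much on a next step of the class. On this step itself 64.6 kcal/mol with the median added gives 62.4 kcal/mol, 0.2 kcal/mol from the 62.2 kcal/mol at B3LYP-D3(BJ)/def2-SVP: within that allowance; without the median added the miss is 2.4 kcal/mol; this step is one of the 44 steps counted.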